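I look at what is drawn first: `C/[N:5]=[C:2](\C1CCC1)[O:1][c:3]1ccccc1>>C[N:5]([C:2](C1CCC1)=[O:1])[c:3]1ccccc1`. On the left, C2 carries the cyclobutyl group and sits between O1 and N5. O1 carries the phenyl ring through its ring carbon C3. N5 carries a methyl group and is double-bonded to C2. On the right, N5 holds three groups: the methyl group, the phenyl ring and C2. C2 now carries O1 as a carbonyl oxygen. The bond changes are clear to me. C3-N5 forms. C3-O1 breaks. C2-N5 drops to a single bond. O1-C2 rises to a double bond. The phenyl ring moves from oxygen to nitrogen within one molecule.

As drawn, from left to right, this step is a Chapman rearrangement.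

How high should the climb be? The forecaster pictured C3 bound to O1 and N5 at once. It reasoned that the bare phenyl ring would have no withdrawing group to stabilize negative charge on it. The forecaster judged that this would raise the barrier. The cyclobutyl group was thought to be mostly a spectator. And the energy of the whole step? The forecaster argued that the amide would be more stable than the imidate. It reasoned that the strong carbonyl would outweigh the imidate arrangement. It expected the step to run downhill.

Now I turn to the calculation. Energies are given in electronic energy at ωB97M-V/def2-TZVP//B3LYP-D3(BJ)/def2-SVP in the gas phase, unless something else is named, and a barrier is counted from the reactant at its lowest located minimum. The saddle point stands at a 40.5 kcal/mol barrier in electronic energy above the reactant at its lowest located minimum at ωB97M-V/def2-TZVP//B3LYP-D3(BJ)/def2-SVP in the gas phase. The blind forecast of 42.0 kcal/mol for the barrier in electronic energy above the reactant at its lowest located minimum at ωB97M-V/def2-TZVP//B3LYP-D3(BJ)/def2-SVP in the gas phase lies 1.5 kcal/mol over the calculated value and counts as a hit.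

I commit to that as my starting number and change the kind of energy. Zero-point energy comes in with a 38.9 kcal/mol barrier in electronic energy with zero-point energy above the reactant at its lowest located minimum at ωB97M-V/def2-TZVP//B3LYP-D3(BJ)/def2-SVP in the gas phase. The enthalpy of activation is the enthalpy of the saddle point minus the enthalpy of the reactant, with zero-point and thermal terms included. Here I have a 38.8 kcal/mol barrier in enthalpy above the reactant at its lowest located minimum at ωB97M-V/def2-TZVP//B3LYP-D3(BJ)/def2-SVP in the gas phase. Then free energy. The harmonic treatment yields a 39.2 kcal/mol barrier in free energy (harmonic, 1 atm) above the reactant at its lowest located minimum at ωB97M-V/def2-TZVP//B3LYP-D3(BJ)/def2-SVP in the gas phase. The standard state comes next, with a 39.2 kcal/mol barrier in free energy (harmonic, 1 M) above the reactant at its lowest located minimum at ωB97M-V/def2-TZVP//B3LYP-D3(BJ)/def2-SVP in the gas phase. For the low modes I take a 39.0 kcal/mol barrier in free energy (low modes after Grimme, 1 atm) above the reactant at its lowest located minimum at ωB97M-V/def2-TZVP//B3LYP-D3(BJ)/def2-SVP in the gas phase. Its standard-state partner is a 39.0 kcal/mol barrier in free energy (low modes after Grimme, 1 M) above the reactant at its lowest located minimum at ωB97M-V/def2-TZVP//B3LYP-D3(BJ)/def2-SVP in the gas phase.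

Next I keep the geometries and change the level. The barrier in electronic energy above the reactant at its lowest located minimum in the gas phase, always with the saddle point and the minima on both sides as optimised at B3LYP-D3(BJ)/def2-SVP, comes to 40.3 kcal/mol at B3LYP-D3(BJ)/def2-SVP, 38.2 kcal/mol at PBE0-D3(BJ)/def2-TZVP, 40.6 kcal/mol at ωB97X-D/def2-TZVP and 40.5 kcal/mol at ωB97M-V/def2-TZVP. Two shifts against the geometry's own level remain. In electronic energy in the gas phase, the change from B3LYP-D3(BJ)/def2-SVP to PBE0-D3(BJ)/def2-TZVP//B3LYP-D3(BJ)/def2-SVP lowers the barrier, counted from the reactant at its lowest located minimum, by 2.1 kcal/mol. In electronic energy in the gas phase, the change from B3LYP-D3(BJ)/def2-SVP to ωB97X-D/def2-TZVP//B3LYP-D3(BJ)/def2-SVP moves the barrier, counted from the reactant at its lowest located minimum, by 0.3 kcal/mol, which counts as about the same.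

Where does the step lead? The path closes with a -18.4 kcal/mol reaction energy in electronic energy between the minima at the two ends of the path at ωB97M-V/def2-TZVP//B3LYP-D3(BJ)/def2-SVP in the gas phase. I also note a -19.5 kcal/mol reaction energy in electronic energy between the minima at the two ends of the path at B3LYP-D3(BJ)/def2-SVP in the gas phase. Last I take a -21.3 kcal/mol reaction energy in electronic energy between the separate, relaxed molecules of the two sides at ωB97M-V/def2-TZVP//B3LYP-D3(BJ)/def2-SVP in the gas phase. The blind forecast of -18.0 kcal/mol for the reaction energy in electronic energy between the separate, relaxed molecules of the two sides at ωB97M-V/def2-TZVP//B3LYP-D3(BJ)/def2-SVP in the gas phase lies 3.3 kcal/mol over the calculated value.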